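`O1C2[CH:2]([OH:8])[CH:1]12.O=[C:5]=[O:3]`

How far apart are the barriers that two kinds of calculation give for this step, and what do I allow for on a next step of its kind?

Start with the drawing, where a hydroxyl group sits on C2, right beside C1 in a three-membered carbon ring: `O1C2[CH:2]([OH:8])[CH:1]12.O=[C:5]=[O:3]>>O=[C:5]([OH:3])[CH:1]1OC1[CH:2]=[O:8]`. A class here gathers steps in which the same bonds change; in this step a carbon-carbon bond forms, a hydrogen-oxygen bond forms, a carbon-carbon bond breaks, a hydrogen-oxygen bond breaks, a carbon-oxygen single bond becomes a double bond and a carbon-oxygen double bond becomes a single bond; its fellow members are steps that start from two molecules, from a public data set, recomputed here. The sorting looks at the changing bonds and at which of them share an atom, at nothing beyond in the molecules; the members hold up to 10 non-hydrogen atoms.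

The molecule on the left is bicyclic: two three-membered rings, one of three carbon atoms and one holding an oxygen atom, share a carbon-carbon bond. C1 is one of the two carbons of that shared bond and carries one hydrogen. C2 stands outside the shared bond and carries one hydrogen and the hydroxyl group, with O8 bound to H8. The partner is carbon dioxide, with C5 doubly bound to two oxygen atoms, of which O3 is one. C1-C5 forms, joining the ring carbon to the carbon of carbon dioxide. O8-H8 breaks and O3-H8 forms. C1-C2 breaks and the carbon ring opens. C2-O8 rises to a double bond, and C5-O3 drops to a single bond. At the saddle point the reacting atoms form a ring of six atoms: C1, C5, O3, H8, O8 and C2. In the product, C1 bears a carboxylic acid group and C2 is the carbon of an aldehyde group.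

Gas phase, electronic energies, barriers from the separated molecules; the geometries come from B3LYP-D3(BJ)/def2-SVP. From M06-2X/def2-TZVP to ωB97M-V/def2-TZVP this step's barrier goes from 27.3 kcal/mol to 27.1 kcal/mol: by -0.2 kcal/mol. Of its class 119 steps are computed alike: for them that move has a median of +1.4 kcal/mol, and eight of ten lie between -0.2 kcal/mol and +2.2 kcal/mol: this step lies at the lower edge of that span. The class's median move, +1.4 kcal/mol, is smaller than the allowance, so it is the allowance that counts; take the barrier at M06-2X/def2-TZVP of a next step computed alike and add the median of its class; the barrier at ωB97M-V/def2-TZVP should lie within 1.6 kcal/mol of that: it held in eight of ten or more of these steps. If nothing is added, this step's barrier at M06-2X/def2-TZVP is 0.2 kcal/mol off the one at ωB97M-V/def2-TZVP; once the median is added the distance is 1.6 kcal/mol (the sum: 28.7 kcal/mol): within the allowance; here the barrier at M06-2X/def2-TZVP taken as it is lies nearer than the sum. The 119 steps counted include this step.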